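`C[C:2]#[N+:5][N-:9]c1ccccc1.CC(=O)O[CH:3]=[CH2:8]`

The question is how the two molecules of this step join along their path, from the reactant end to the product end.

Start with the groups on the reacting atoms. In one molecule a chain of three atoms carries the formal charges. C2 bears a methyl group and is drawn with a triple bond to N5. N5 bears the formal positive charge. N9, joined to N5, bears the formal negative charge and a phenyl group. In the other molecule C3 and C8 are joined by a double bond. C3 bears one hydrogen and the oxygen of the acetoxy group, and C8 is a methylene end. The step as drawn is `C[C:2]#[N+:5][N-:9]c1ccccc1.CC(=O)O[CH:3]=[CH2:8]>>CC(=O)O[C@H:3]1[C:2](C)=[N:5][N:9](c2ccccc2)[CH2:8]1`.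

As drawn, from left to right, this step is a 1,3-dipolar cycloaddition of a nitrile imine to an alkene.

Two bonds form, C2-C3 and N9-C8. The carbon end of the charged chain goes to C3, and its nitrogen end goes to C8. C3-C8 drops to a single bond. C2-N5 is drawn triple on the left and double on the right, and neither nitrogen carries a formal charge on the right. The product as drawn holds a five-membered ring with two adjacent nitrogen atoms. The methyl group stays on C2, the phenyl group on N9 and the acetoxy group on C3.

Now to the path itself. For the energies, the setting, unless another is named: electronic energy, B3LYP-D3(BJ)/def2-SVP, the gas phase, with a barrier measured from the complex of the two partners. For the bonds, the bond orders are of Wiberg's kind, in the IAO basis.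

Where on the path does the transition state lie? The transition state lies at 35% of the stretch of the path in which the bonds change.

The atoms to look at there are C2 and C3 on the one side, N9 and C8 on the other. At 35% of the stretch of the path in which the bonds change, the electronic energy at B3LYP-D3(BJ)/def2-SVP in the gas phase is 12.6 kcal/mol above the complex of the two partners, with C2-C3 at 2.28 Å (bond order 0.27), N9-C8 at 2.36 Å (0.23).

How high is the barrier? The calculation gives a 12.6 kcal/mol barrier in electronic energy above the complex of the two partners at B3LYP-D3(BJ)/def2-SVP in the gas phase. Right beside it stands a 14.7 kcal/mol barrier in electronic energy above the complex of the two partners at ωB97M-V/def2-TZVP//B3LYP-D3(BJ)/def2-SVP in the gas phase.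

How far have the bond changes come at the transition state? Judged by how far the bond changes have come at the transition state, 26% on average (under 40% early, over 60% late), the transition state is early; the per cent of the stretch says where it lies on the way, which is another measure.

The path has a single stage.

Then come the same pairs again, C2 with C3 and N9 with C8. At 96% of the stretch of the path in which the bonds change, the electronic energy at B3LYP-D3(BJ)/def2-SVP in the gas phase is 33.6 kcal/mol below the complex of the two partners, with C2-C3 at 1.58 Å (bond order 0.95), N9-C8 at 1.68 Å (0.87).

The point at 96% of that stretch is not the path's end: its energy stands 19.1 kcal/mol above the minimum at the product end of the path.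

The step as a whole has a -52.7 kcal/mol reaction energy in electronic energy between the minima at the two ends of the path at B3LYP-D3(BJ)/def2-SVP in the gas phase.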